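`C/[N:4]=[C:6](\C)[C:5](O)=[CH2:3]`

Both members share one chain, N4=C6-C5=C3, with a methyl group on N4 and another on C6, and a methylene end at C3. In the hydroxy member, `C/[N:4]=[C:6](\C)[C:5](O)=[CH2:3]`, C5 carries a hydroxy group. In the hydrogen member, `C/[N:4]=[C:6](\C)[CH:5]=[CH2:3]`, the same carbon carries a hydrogen atom. Nothing else is changed.

What must happen can be read from `C/[N:4]=[C:6](\C)[C:5](O)=[CH2:3]>>C[N:4]1[CH2:3][C:5](O)=[C:6]1C`. C3-N4 forms, and the four labelled atoms become a ring of four. C5-C3 drops to a single bond, C6-N4 drops to a single bond, and the bond from C5 to C6 rises to a double bond. C5 itself takes on no new neighbour. The varied group stands next to C3, one of the two atoms that are joined.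

What would one expect from the structures alone? The forecaster reasoned that the hydroxy group feeds electron density into the open chain. It reasoned that this support should weaken as the chain twists toward the ring. The forecaster argued that the two ends of the chain would give the group nothing to assist in the new bond. It also expected a weak contact between the hydroxyl hydrogen and N4 that would have to be given up. The hydroxy group should therefore steady the starting material more than the transition state, and the hydrogen member should close more easily. The forecaster thought the gap would stay small, since C5 keeps its count of bonds.

How high are the two barriers? For the convention, barriers are counted from the minimum at the reactant end of the path; unless something else is named they are given in electronic energy, in the gas phase, at ωB97M-V/def2-TZVP//B3LYP-D3(BJ)/def2-SVP. On the order of the two, the blind forecast that the hydrogen member would have the lower barrier holds: the barrier in electronic energy above the minimum at the reactant end of the path at ωB97M-V/def2-TZVP//B3LYP-D3(BJ)/def2-SVP in the gas phase for the hydrogen member, 45.7 kcal/mol, is lower than that for the hydroxy member, 51.1 kcal/mol. From one member to the other, the calculation gives that the barrier in electronic energy above the minimum at the reactant end of the path at ωB97M-V/def2-TZVP//B3LYP-D3(BJ)/def2-SVP in the gas phase of the hydroxy member lies 5.4 kcal/mol above that of the hydrogen member. On the size of that difference, the blind forecast of 2.0 kcal/mol for the gap by which the hydrogen member would lie below the other, both barriers taken in electronic energy above the minimum at the reactant end of the path at ωB97M-V/def2-TZVP//B3LYP-D3(BJ)/def2-SVP in the gas phase, came out 3.4 kcal/mol too small.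

Where does the step end? According to the calculation, the reaction energy in electronic energy between the minima at the two ends of the path at ωB97M-V/def2-TZVP//B3LYP-D3(BJ)/def2-SVP in the gas phase for the hydroxy member, 18.1 kcal/mol, is higher than that for the hydrogen member, 13.6 kcal/mol. On the place of the saddle point along the path, the transition state is central in both members.

What sits on the two atoms that are joined? Here charges are IAO charges and bond orders are Wiberg bond orders in the IAO basis, at B3LYP-D3(BJ)/def2-SVP. At the nitrogen end the calculation finds that the charge on N4 at the transition state of the hydrogen member, -0.26 e, and that at the transition state of the hydroxy member, -0.24 e, are about the same. At the carbon end, beside the varied group, it finds that the charge on C3 at the transition state of the hydrogen member, -0.13 e, is more positive than that at the transition state of the hydroxy member, -0.21 e.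

Does the charge on C3 go along with the barrier here? In this pair the lower barrier in electronic energy above the minimum at the reactant end of the path at ωB97M-V/def2-TZVP//B3LYP-D3(BJ)/def2-SVP in the gas phase goes with the less negative charge on C3 at the transition state.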